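`F[B-:3](F)([CH2:6][CH:2]=[CH2:5])[N+:4](Cc1ccoc1)=[CH2:9]`

The bonds to make and break here are C5-C9, which forms, and C6-B3, which breaks, in this reaction: `F[B-:3](F)([CH2:6][CH:2]=[CH2:5])[N+:4](Cc1ccoc1)=[CH2:9]>>F[B:3](F)[N:4](Cc1ccoc1)[CH2:9][CH2:5][CH:2]=[CH2:6]`. The step drawn here, read from left to right, is a transfer of the allyl group from boron to the imine carbon within the adduct of an allylborane with an imine, over a ring of six, giving an aminoborane.

The reactant `[CH2:5]=[CH:2][CH2:6][B-:3](F)(F)[N+:4](=[CH2:9])Cc1ccoc1` has a formal negative charge on B3 and a formal positive charge on N4, and these two atoms are bonded to each other. B3 also bears two fluorines and the allyl group, attached through its methylene carbon C6. Along that group, C6 is joined by a single bond to C2, and C2 by a double bond to the terminal methylene carbon C5. N4 also bears a furan ring on a methylene link, and it is double-bonded to C9, the methylene carbon of the imine.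

The new carbon-carbon bond C5-C9 joins the terminal carbon of the allyl group to the imine carbon. C5-C2 drops to a single bond, C2-C6 rises to a double bond, and N4-C9 drops to a single bond. The product `[CH2:6]=[CH:2][CH2:5][CH2:9][N:4](Cc1ccoc1)[B:3](F)F` carries no formal charges, has its alkene at the terminal carbon C6, and has B3 bearing two fluorines and N4. The ring of the reacting atoms at the saddle point is a boat.

Geometries from B3LYP-D3(BJ)/def2-SVP; on them electronic energies in the gas phase, barriers from the reactant at its lowest located minimum. Between B3LYP/def2-SVP and B3LYP-D3(BJ)/def2-SVP this step's barrier moves by -1.6 kcal/mol: from 13.5 kcal/mol to 11.9 kcal/mol. The median move among 192 steps of its class computed alike is -1.5 kcal/mol; eight of ten moves range from -2.7 kcal/mol to -0.6 kcal/mol: this step lies inside that span. On a next step computed alike the B3LYP/def2-SVP barrier and the class's median together estimate the barrier that B3LYP-D3(BJ)/def2-SVP would give, allowance 1.2 kcal/mol: for eight of ten or more of the counted steps the allowance was enough. This step's own barriers, 13.5 kcal/mol at B3LYP/def2-SVP and 11.9 kcal/mol at B3LYP-D3(BJ)/def2-SVP, differ by 1.6 kcal/mol; once the median is added the distance is 0.1 kcal/mol (the sum: 12.0 kcal/mol): within the allowance. This step is itself among the 192 steps counted.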